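`CC(C)[C:1](C)=[C:7]=O.FC(F)(F)[CH:9]=[O:3]`

C1-C9 and C7-O3 are the bonds at issue in `CC(C)[C:1](C)=[C:7]=O.FC(F)(F)[CH:9]=[O:3]>>CC(C)[C@:1]1(C)[C:7](=O)[O:3][C@H:9]1C(F)(F)F`. As drawn, from left to right, this step is a [2+2] cycloaddition of a ketene with a carbonyl compound to a beta-lactone. The ketene on the left is a chain of three atoms, C1, C7 and a terminal oxygen, joined by two double bonds. C1 carries a methyl group and an isopropyl group. The partner is trifluoroacetaldehyde, in which C9 is double-bonded to O3 and bears a hydrogen atom and a trifluoromethyl group. On the right stands one molecule, a lactone with a four-membered ring. The ring atoms, in order, are C1, C7, O3 and C9. C1-C9 is a new bond between the substituted end of the ketene and the aldehyde carbon. C7-O3 is a new bond between the central ketene carbon and the aldehyde oxygen. C1-C7 drops to a single bond, and C9-O3 drops to a single bond; what is gone is one bond of each of these two double bonds. C7 is now the carbonyl carbon of the lactone, bonded to O3 in the ring. C1 and C9 are drawn as stereocentres, each with a defined configuration. Reaction energies are differences between the separate, relaxed molecules of the two sides; the comparison is of electronic energies in the gas phase; both levels are run on one set of geometries, from B3LYP-D3(BJ)/def2-SVP. At B3LYP/def2-SVP this step's reaction energy is -35.3 kcal/mol; at B3LYP-D3(BJ)/def2-SVP it is -42.4 kcal/mol; the shift is -7.1 kcal/mol. For this class (383 counted steps), the shift has its median at -5.6 kcal/mol; -7.2 kcal/mol to -4.3 kcal/mol holds eight of ten; this step is among those counted and lies inside that span. On a further step of the class, the estimate of the reaction energy at B3LYP-D3(BJ)/def2-SVP is the value at B3LYP/def2-SVP less 5.6 kcal/mol, give or take 1.6 kcal/mol (how far that span reaches from its median); such a margin covers the move from one level to the other and says nothing of the error left at the second. For this step the rule yields -35.3 kcal/mol less 5.6 kcal/mol, that is -40.9 kcal/mol; the value computed at B3LYP-D3(BJ)/def2-SVP is -42.4 kcal/mol; the two values lie 1.5 kcal/mol apart, inside the margin.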